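Start with what you can read off the structures as drawn. The diene `[CH2:5]=[CH:8]/[CH:9]=[CH:3]/[N+](=O)[O-]` carries a nitro group on C3, and its other end, C5, is a bare methylene. The dienophile `[CH2:4]=[C:6](C)C(C)=O` carries a methyl group and an acetyl group on C6, and its other end, C4, is a bare methylene. So one diene end bears a group, one dienophile end bears two, and the remaining two ends bear none.

What can these two partners do? They can join in two ways. In the meta mode, drawn here for the exo meta path as `O=[N+]([O-])/[CH:3]=[CH:9]/[CH:8]=[CH2:5].CC(=O)[C:6](C)=[CH2:4]>>CC(=O)[C@:6]1(C)[CH2:5][CH:8]=[CH:9][C@@H:3]([N+](=O)[O-])[CH2:4]1`, C5-C6 forms and C3-C4 forms. In the ortho mode, drawn here for the exo ortho path as `O=[N+]([O-])/[CH:3]=[CH:9]/[CH:8]=[CH2:5].CC(=O)[C:6](C)=[CH2:4]>>CC(=O)[C@:6]1(C)[C@@H:3]([N+](=O)[O-])[CH:9]=[CH:8][CH2:5][CH2:4]1`, C5-C4 forms and C3-C6 forms. And the bonds already present? In both modes C8-C9 rises to a double bond, C5-C8 drops to a single bond, C9-C3 drops to a single bond, and C6-C4 drops to a single bond. Either way the reacting atoms form a ring of six atoms at the transition state. Each mode then comes in an endo and an exo version with the same bond changes, which gives you four paths: exo meta, exo ortho, endo ortho and endo meta.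

Which of the four would you pick from the structures alone? Here is what a forecaster expected before any number existed. The forecaster reasoned that the nitro group would polarise the empty orbital of the diene toward C5. It expected the filled orbital of the dienophile to be concentrated on C4. It reasoned that matching these large coefficients would pair C5 with C4 in the ortho mode. The forecaster expected that the meta mode would pair the wrong coefficients and lie above the ortho mode. The forecaster thought that the endo arrangement of the acetyl group would be slightly lower in the ortho mode. It thought that repulsion between the nitro group and the acetyl oxygen atom would matter more in the meta mode, and that exo would edge out endo there.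

Barriers are counted from the separated molecules; unless something else is named they are given in electronic energy, in the gas phase, at ωB97M-V/def2-TZVP//B3LYP-D3(BJ)/def2-SVP. The blind forecast that the barriers would rise in the order the endo ortho path, the exo ortho path, the exo meta path and the endo meta path holds as far as the calculation tells them apart: in rising order of the barrier in electronic energy above the separated molecules at ωB97M-V/def2-TZVP//B3LYP-D3(BJ)/def2-SVP in the gas phase: the endo ortho path, 15.5 kcal/mol, and the exo ortho path, 16.4 kcal/mol, about the same; the endo meta path, 18.4 kcal/mol, and the exo meta path, 18.7 kcal/mol, about the same.

Now follow each path to its transition state. Before you look at how the bonds change, note that the bond orders are of Wiberg's kind, in the IAO basis, at B3LYP-D3(BJ)/def2-SVP.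

Take the exo meta path first. The optimised structure has C5-C6 at 2.42 Å and C3-C4 at 2.13 Å at the transition state of the exo meta path, and the two forming bonds have made 34% of their change in bond order on average. Turn to the exo ortho path. Its forming bonds stand at C5-C4 at 2.05 Å and C3-C6 at 2.61 Å at the transition state of the exo ortho path, and the two forming bonds have made 33% of their change in bond order on average. Next comes the endo ortho path. Here the calculation finds C5-C4 at 2.02 Å and C3-C6 at 2.69 Å at the transition state of the endo ortho path, and the two forming bonds have made 33% of their change in bond order on average. That leaves the endo meta path. Its saddle point has C5-C6 at 2.44 Å and C3-C4 at 2.10 Å at the transition state of the endo meta path, and the two forming bonds have made 35% of their change in bond order on average.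

What of the two ortho paths, then? The barrier in electronic energy above the separated molecules at ωB97M-V/def2-TZVP//B3LYP-D3(BJ)/def2-SVP in the gas phase of the endo ortho path and that of the exo ortho path lie 0.9 kcal/mol apart, which counts as about the same. The endo ortho path and the exo ortho path lie too close to name a winner.

Now set the meta paths beside them. The barrier in electronic energy above the separated molecules at ωB97M-V/def2-TZVP//B3LYP-D3(BJ)/def2-SVP in the gas phase of the endo ortho path lies 2.9 kcal/mol below that of the endo meta path. The barrier in electronic energy above the separated molecules at ωB97M-V/def2-TZVP//B3LYP-D3(BJ)/def2-SVP in the gas phase of the endo ortho path lies 3.2 kcal/mol below that of the exo meta path. Across all four paths you have a range of 3.2 kcal/mol between the lowest and the highest value of the barrier in electronic energy above the separated molecules at ωB97M-V/def2-TZVP//B3LYP-D3(BJ)/def2-SVP in the gas phase in the series.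

How do the transition states differ in shape? In rising order of the synchronicity at the transition state: the endo ortho path, 0.52; the exo ortho path, 0.61; the endo meta path, 0.78, and the exo meta path, 0.82, about the same. Look closer at the ortho mode. C5-C4 is further along than C3-C6 at the transition state of the exo ortho path, and at the transition state of the endo ortho path, C5-C4 is further along than C3-C6. Where on the path do the four saddle points sit? The transition state is early in all four paths.

And the products? In rising order of the reaction energy in electronic energy between the separate, relaxed molecules of the two sides at ωB97M-V/def2-TZVP//B3LYP-D3(BJ)/def2-SVP in the gas phase: the exo meta path, -45.7 kcal/mol, and the endo ortho path, -45.1 kcal/mol, and the exo ortho path, -45.1 kcal/mol, about the same; the endo meta path, -43.9 kcal/mol.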